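Two bonds define the step `C[C:7](=O)[C:1](=O)[C:5]#[CH:6]>>C[C:7](=O)[CH:6]=[C:5]=[C:1]=O`: C7-C6 has to be made and C1-C7 has to be broken. What is called its class here: steps of two public data sets, computed anew, whose bonds form, break and change in order between the same elements and in the same pattern as this one's.

The reactant is a vicinal diketone with an ethynyl group on one of its carbonyl carbons. C7 is the carbonyl carbon of an acetyl group: it bears a methyl group and a doubly bonded oxygen, and its remaining bond goes to C1. C1 is the neighbouring carbonyl carbon, with its own doubly bonded oxygen and a single bond to C5. C5 and C6 are the two carbons of the triple bond, and C6 is the terminal one, bearing one hydrogen. The four reacting atoms are all carbon and are linked in the sequence C7, C1, C5, C6. Reactant and product are isomers: the acetyl group passes from C1 to C6 within one molecule. At the saddle point the reacting atoms form a ring of four atoms. C7-C6 is the new bond, and C1-C7 is lost. C1-C5 rises to a double bond, and C5-C6 drops from a triple to a double bond. In the product, C6 bears the acetyl group, its hydrogen and a double bond to C5; C5 carries two double bonds; and C1, doubly bonded to both C5 and its oxygen, is the ketene end of a cumulated chain.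

Both barriers are electronic energies in the gas phase, counted from the minimum at the reactant end of the path, on geometries from B3LYP-D3(BJ)/def2-SVP. 63.8 kcal/mol at M06-2X/def2-TZVP, 64.0 kcal/mol at ωB97M-V/def2-TZVP: this step's barrier moves by +0.2 kcal/mol between the two. The 32 steps of its class computed alike show +1.2 kcal/mol in the median for that change, eight of ten between -1.4 kcal/mol and +1.7 kcal/mol: this step lies inside that span. A next step of this class computed alike: its barrier at M06-2X/def2-TZVP plus the class's median, give or take 2.6 kcal/mol, is what to expect at ωB97M-V/def2-TZVP: it held in eight of ten or more of these steps. This step's own sum, 65.0 kcal/mol, misses its barrier at ωB97M-V/def2-TZVP by 1.0 kcal/mol: within the allowance; without the median added the miss is 0.2 kcal/mol; this step is itself among the 32 steps counted.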